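How much does it cost to make the one new bond in this step? The step as drawn: `CC(C)(C)OC(=O)N1CCc2c(sc(/[NH+:3]=[C:6](\C)c3ccc(F)cc3)c2C(=O)O)C1.C[c:1]1[cH:7]cc[nH:2]1.O=P([O-])(Oc1ccccc1)Oc1ccccc1>>CC(C)(C)OC(=O)N1CCc2c(sc([NH:3][C@@:6](C)(c3ccc(F)cc3)[C@H:7]3C=C[NH+:2]=[C:1]3C)c2C(=O)O)C1.O=P([O-])(Oc1ccccc1)Oc1ccccc1`. The change drawn is an addition of an indole or pyrrole to an iminium ion, with a phosphate beside both.

Read the structures first. In the reactants, C6 is doubly bonded to N3 and carries a methyl group and a fluorophenyl ring. N3 bears a hydrogen and the positive charge, and it sits on a thiophene ring. C7 is a ring carbon of the pyrrole and bears a hydrogen; its neighbour C1 carries the methyl group and is bonded to N2. The diphenyl phosphate is drawn unchanged on both sides.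

The new bond is C6-C7. C6-N3 turns into a single bond, and so does C7-C1. C1-N2 turns into a double bond, and in the product N2 bears the positive charge.

What has to be known about the saddle point? How long is the new bond there, and how far have the others changed? Here the Wiberg bond orders were computed with GFN2-xTB. The saddle point shows a C6-C7 distance of 2.11 Å at the saddle, set beside C6-C7 of length 1.59 Å at the product end. Its new bond has a C6-C7 bond order of 0.38 at the saddle. The three drawn neighbours show a C6-N3 bond order of 1.25, a C7-C1 bond order of 1.23 and a C1-N2 bond order of 1.43.

Now the cost, and where does the step finish? For the energies, the scale is gas-phase electronic energy, from the path's first minimum, where nothing else is named; at the reactant end the molecules lie together as a single complex. OrbMol v2 (a neural network potential) provided the coordinates and energies. The calculation returns a barrier that comes to 24.3 kcal/mol. The step closes with a 10.8 kcal/mol reaction energy between the two end minima, where the products stay together as an ion pair. The path was traced from a single initial conformer. The potential approximates ωB97M-V in def2-TZVPD. To match DFT on like steps, the energy of the saddle point was raised by four tenths of a kcal/mol.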